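Notes to self on the fragmentation of `[H]/[O+]=[C-:1]\[O:9][CH2:4][CH2:7]C` into `O[CH:1]=[O:9]` and `C[CH:7]=[CH2:4]`.

Start with what sits where in the drawing. C1 is the carbon drawn with the negative formal charge; it has two oxygen neighbours. One is the hydroxyl oxygen, drawn with the positive formal charge and a double bond to C1. The other is O9, which links C1 to the propyl chain. O9 is bonded to the methylene carbon C4, C4 is bonded to C7, and C7 carries a methyl group and the hydrogen H7 that gets transferred. C1 itself has no hydrogen in the reactant and has one in formic acid.

The bookkeeping of bonds reads straight off the two sides. C1-H7 forms. C7-H7 breaks. C4-O9 breaks. In the drawn products C1-O9 rises to a double bond, which is the carbonyl of the acid, the bond from C1 to the hydroxyl oxygen drops to a single bond, and C7-C4 rises to a double bond, which is the alkene of propene. Tracing the reacting atoms round gives C1, O9, C4, C7, H7 and back to C1, so the transition state has a ring of five atoms.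

Questions to carry along the path. Where in the stretch of bond changes does the transition state lie? How high is it? Does the hydrogen transfer happen in the same stage as the loss of the carbon-oxygen bond, or is there a separate stage? Where do the three bonds stand at the top, and where at the product end?

Conventions, once, so that I do not mix them up when I reread this: barriers are counted from the minimum at the reactant end of the path; unless something else is named they are given in electronic energy, in the gas phase, at B3LYP-D3(BJ)/def2-SVP; and bond orders are Wiberg bond orders in the IAO basis.

On the number of stages, along the path the bonds change in one stage.

Now the top of the path. The things to look at here are how H7 sits between C7 and C1, and what length C4-O9 has. In the computed path, 58% into the stretch of the path in which the bonds change, the electronic energy at B3LYP-D3(BJ)/def2-SVP in the gas phase stands at 29.0 kcal/mol above the minimum at the reactant end of the path; C1-H7 is 1.63 Å long (bond order 0.30), C7-H7 is 1.24 Å long (0.59), C4-O9 is 1.96 Å long (0.44). This is the saddle point itself: the transition state comes at 58% of the stretch of the path in which the bonds change, and judged by how far the bond changes have come, the transition state is central.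

For each of the three bonds there is also a midpoint marker, which I copy down one by one and leave as they are. For the new bond to hydrogen, C1-H7 reaches half of its change at 66% of the stretch of the path in which the bonds change. For the old bond to hydrogen, C7-H7 reaches half of its change at 65% of that stretch. For the bond from the chain to oxygen, C4-O9 reaches half of its change at 57% of that stretch.

The height is then the next entry. The path's own value is a barrier in electronic energy above the minimum at the reactant end of the path at B3LYP-D3(BJ)/def2-SVP in the gas phase that comes to 29.0 kcal/mol. The single-point check on the same geometries yields a barrier in electronic energy above the minimum at the reactant end of the path at ωB97M-V/def2-TZVP//B3LYP-D3(BJ)/def2-SVP in the gas phase that comes to 35.4 kcal/mol.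

Last stop is the product end. What to check there: whether the former H7 now belongs to C1, what remains between H7 and C7, and what separation the acid oxygen O9 and the alkene carbon C4 have. Close to the end of the stretch, 99% into the stretch of the path in which the bonds change, the electronic energy at B3LYP-D3(BJ)/def2-SVP in the gas phase stands at 4.6 kcal/mol below the minimum at the reactant end of the path; C1-H7 is 1.11 Å long (bond order 0.86), C7-H7 is 2.12 Å long (0.03), C4-O9 is 2.14 Å long (0.08).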